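`CC[O:7][C@:5]1(COC(C)=O)[N:1]=[N:6]1>>CC[O:7][C:5]COC(C)=O.[N:1]#[N:6]` and `CC[O:7][C@@:5]1(COC(C)(C)C)[N:1]=[N:6]1>>CC[O:7][C:5]COC(C)(C)C.[N:1]#[N:6]`.

The two reactions drawn here belong to one class: read from left to right, each is a loss of dinitrogen from a diazirine to a carbene.

The single change between the two structures is the group on the methylene carbon attached to C5: an acetoxy group in the acetoxy member, a tert-butoxy group in the tert-butoxy member. In the acetoxy member, the oxygen on that methylene carbon is bonded to a carbonyl carbon that carries a methyl group; in the tert-butoxy member, it is bonded to a carbon that carries three methyl groups. Each reactant contains a three-membered diazirine ring of C5, N1 and N6, with a double bond between N1 and N6. Outside the ring, C5 carries two substituents: the methylene group and an ethoxy group, bonded through O7. The changed group stands on no ring atom; the methylene carbon that bears it is next to C5. In both reactions, the bonds C5-N1 and C5-N6 break, no bond forms, and the ring opens. N1-N6 rises to a triple bond. The products are dinitrogen and a carbene centred on C5, which stays bonded to O7 and to the methylene carbon.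

A barrier means, for both members, the height above the reactant at its lowest located minimum; all barriers here come from one level, B3LYP-D3(BJ)/def2-SVP, in the gas phase; one set of geometries, from B3LYP-D3(BJ)/def2-SVP, serves both kinds of energy, and the harmonic frequencies come from there too; two barriers that lie 1.0 kcal/mol or less apart count as too close to call; a free energy here means 298.15 K and an ideal gas at 1 atm for every molecule.

The barriers in electronic energy are 25.9 kcal/mol for the acetoxy member and 25.6 kcal/mol for the tert-butoxy member: the two lie 0.3 kcal/mol apart, too close to call.

In free energy the barrier is 24.5 kcal/mol for the acetoxy member and 22.2 kcal/mol for the tert-butoxy member: the two lie 2.3 kcal/mol apart, and the tert-butoxy member has the lower barrier.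

Going from electronic energy to free energy, the barrier of the acetoxy member moves by -1.4 kcal/mol, that of the tert-butoxy member by -3.4 kcal/mol: the gap (the tert-butoxy member's barrier less the acetoxy member's) goes from -0.3 kcal/mol to -2.3 kcal/mol and so moves by 2.0 kcal/mol.

Across 102 counted pairs of 78 reactions in this class, by size, the median move is 2.3 kcal/mol for a barrier and 0.5 kcal/mol for a gap, and eight gaps of ten move by 1.2 kcal/mol or less; 60 of the pairs have a gap that is called in electronic energy: in free energy the order is kept in 50 of these, turned round in none and too close to call in 10; this pair is one of those counted.

Should a further pair of this class come up, the gap in free energy is usually found within 1.2 kcal/mol of the gap in electronic energy; the barriers themselves move at least twice as far: 2.3 kcal/mol in the median against 0.5 kcal/mol; what is counted is how the change of the kind of energy carries through a pair, not the error of the harmonic treatment.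

Here the gap moves by 2.0 kcal/mol and so lies beyond the 1.2 kcal/mol that eight of ten keep; too close to call in electronic energy, the pair's order is called in free energy: the tert-butoxy member has the lower barrier.

How often such an estimate holds was counted on some computed cases of the class; for further cases it may hold less often.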